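Two bonds have to be broken and none has to be made in the step `Fc1c(F)c(F)c(-c2cccc([C:8]3=[CH:5][C:1](=[O:4])[C:9](=[O:2])[O:7]3)c2)c(F)c1F>>Fc1c(F)c(F)c(-c2cccc([C:8]([CH:5]=[C:1]=[O:4])=[O:7])c2)c(F)c1F.[C-:9]#[O+:2]`: O7-C9 and C9-C1 are lost, and both of them end at C9. The step takes one molecule to two, and the left side of the arrow is worth reading atom by atom. The reactant carries a five-membered ring of C1, C5, C8, C9 and O7. C8 is bonded to O7 and, by a double bond, to C5, and it also bears the aryl group, a benzene ring with a pentafluorophenyl group at the meta position. C5 carries the one hydrogen of the ring and is joined to C1 by a single bond. C1 is a ketone carbon with its double bond to O4. C9 is the neighbouring carbonyl carbon with its double bond to O2, and it closes the ring through O7 as an ester link, so two carbonyl groups stand side by side in the ring.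

Now the right side. C9 has lost both of its ring neighbours and keeps O2 alone: this pair is carbon monoxide, and C9-O2 becomes its triple bond. The remaining atoms make up an open chain. O7 stays bonded to C8 alone, and O7-C8 rises to a double bond, so C8 is now a ketone carbon bearing the aryl group. C5-C8 drops to a single bond. C1-C5 rises to a double bond, and C1, with double bonds to C5 and O4, is the central carbon of a ketene. What remains to ask is the height of the saddle point between reactant and products.

Each number in a solvent rests on single points at the gas-phase geometries, in electronic energy at B3LYP-D3(BJ)/def2-SVP, and is set against the gas phase; the barrier is counted from the minimum at the reactant end of the path; up to 0.5 kcal/mol counts as about the same. The calculation finds a barrier of 28.0 kcal/mol in the gas phase for this step. C9 and O2 are the atoms that part from the ring as drawn. With the conductor-like model, acetonitrile raises the barrier by 3.5 kcal/mol; toluene raises it by 1.9 kcal/mol. With SMD, acetonitrile raises the barrier by 4.7 kcal/mol; toluene raises it by 3.0 kcal/mol. The pentafluorophenyl group stands unchanged as drawn on both sides of the arrow. The two continuum models part most for acetonitrile: SMD gives a barrier 1.2 kcal/mol higher than the conductor-like model. By charge is meant the IAO charge. The labelled atoms are C1, C5, C8, C9 and O7 of the ring as drawn and the carbonyl oxygens O2 and O4; at them O7-C9 and C9-C1 break, O7-C8 and C1-C5 rise to double bonds, C5-C8 drops to a single bond and C9-O2 becomes a triple bond. At the transition state the labelled atoms bear about as much charge, signs aside, as at the reactant end of the path. In every 100 steps computed alike whose labelled atoms bear about as much charge, signs aside, at the transition state, acetonitrile in the conductor-like model lowers the barrier in 46, raises it in 18 and leaves it about the same in 36: this step belongs to the 18 with the higher barrier; in SMD acetonitrile raises this step's barrier.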